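On the reactant side of `COc1cccc([C@H:3]([CH:6]=[CH2:8])[S:5][C:2]#[N:9])c1>>COc1cccc(/[CH:3]=[CH:6]/[CH2:8][N:9]=[C:2]=[S:5])c1`, C3 carries a meta-methoxyphenyl group, a vinyl group, one hydrogen and the sulfur atom S5. As drawn, from left to right, this step is a [3,3]-sigmatropic rearrangement of an allylic cyanate or thiocyanate to an isocyanate or isothiocyanate. The reactant is an allylic thiocyanate with a stereocentre at C3. S5 links C3 to the cyano carbon C2, which is triply bonded to N9. The vinyl group consists of C6, bearing one hydrogen, and the terminal methylene carbon C8, joined to C6 by a double bond. The product is an allylic isothiocyanate: a chain of three carbons with the aryl ring on C3 and the nitrogen N9 on C8. N9-C8 is the new bond, and S5-C3 is lost. Within the isothiocyanate group, N9-C2 drops to a double bond and C2-S5 rises to a double bond. In the chain, C6-C8 drops to a single bond and C3-C6 rises to a double bond, drawn trans. C3 is no longer a stereocentre on the product side; it is an alkene carbon bearing one hydrogen and the aryl ring. C8 is now a methylene carbon bonded to C6 and N9. A reaction energy is the difference between the reactant and the product, each at its lowest located minimum; the geometries come from B3LYP-D3(BJ)/def2-SVP and stay the same at both levels; the comparison is of electronic energies in the gas phase. From B3LYP-D3(BJ)/def2-SVP to ωB97M-V/def2-TZVP this step's reaction energy goes from -16.5 kcal/mol to -7.1 kcal/mol: the reaction energy shifts by +9.4 kcal/mol. Over 378 counted steps of this class, shifts run from +2.3 kcal/mol to +8.8 kcal/mol in eight cases of ten, with a median of +5.6 kcal/mol; this step is among those counted and lies over that span. For a further step in this class, its reaction energy at B3LYP-D3(BJ)/def2-SVP plus 5.6 kcal/mol stands for the one at ωB97M-V/def2-TZVP; the margin is 3.3 kcal/mol, that span's farthest reach from its median; that margin is on the change of level alone. Applied to this step, the rule turns -16.5 kcal/mol into -10.9 kcal/mol (plus 5.6 kcal/mol), against -7.1 kcal/mol at ωB97M-V/def2-TZVP, 3.8 kcal/mol away, outside the margin.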